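`C[Si](C)(C)Cc1ccc[c:4]([N:7]=[N+:3]=[N-:6])[n:1]1>>C[Si](C)(C)Cc1ccc[c:4]2[n:7][n:3][n:6][n:1]12`

`c1cc(-c2ccoc2)[n:1][c:4]([N:7]=[N+:3]=[N-:6])c1>>c1cc(-c2ccoc2)[n:1]2[n:6][n:3][n:7][c:4]2c1`

The pair shown is made of two reactions of a single class: each time, from left to right as drawn, an azide-tetrazole ring closure.

Both reactions share one core: on the left-hand side stands a pyridine ring with N1 as its ring nitrogen and an azide chain on the neighbouring ring carbon C4, running N7, N3, N6 outward from C4. On the right-hand side stands a tetrazole ring fused to that six-membered ring. The tetrazole ring has five atoms, C4, N7, N3, N6 and N1, and the two rings share C4 and N1. The new bond on the right-hand side, in both reactions, is N1-N6. It joins the end nitrogen of the chain to the ring nitrogen, so the open chain becomes a ring. No bond between two atoms is gone. The plus charge on N3 and the minus charge on N6, drawn on the left, are absent on the right. The one group changed stands on the other ring carbon bonded to N1: the (trimethylsilyl)methyl member carries its group there through the methylene carbon, and the 3-furyl member carries its group through a ring carbon of the furan. On both sides of both reactions, that group sits next to N1.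

The structures of reactants and products were optimised once, at B3LYP-D3(BJ)/def2-SVP, and both levels use them; two reaction energies within 1.0 kcal/mol of each other are too close to call; otherwise the more negative one is named as the lower; the four reaction energies are electronic energies, computed for the gas phase; one definition serves both members: right-hand side less left-hand side, taken between the reactant and the product, each at its lowest located minimum.

At B3LYP/def2-SVP, 0.1 kcal/mol is computed as the reaction energy of the (trimethylsilyl)methyl member, 1.4 kcal/mol as that of the 3-furyl member, so that the (trimethylsilyl)methyl member lies 1.3 kcal/mol lower.

The (trimethylsilyl)methyl member has a reaction energy of -1.4 kcal/mol at B3LYP-D3(BJ)/def2-SVP, the 3-furyl member one of 0.0 kcal/mol; the (trimethylsilyl)methyl member's reaction energy is the lower of the two, by 1.4 kcal/mol.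

Subtracting the (trimethylsilyl)methyl member's reaction energy from the 3-furyl member's gives the energy of a formal exchange: the 3-furyl member's reaction forwards, the (trimethylsilyl)methyl member's backwards.

On going from B3LYP/def2-SVP to B3LYP-D3(BJ)/def2-SVP the reaction energy of the (trimethylsilyl)methyl member shifts by -1.5 kcal/mol, the one of the 3-furyl member by -1.4 kcal/mol; with its sign, the difference is +1.3 kcal/mol before and +1.4 kcal/mol after the change, 0.1 kcal/mol apart.

The count for this class covers 447 pairs built from 391 reactions: the median shift of a reaction energy is 0.7 kcal/mol in size, the median change of a difference 0.1 kcal/mol; eight in ten differences change by 0.1 kcal/mol or less; a lower member is named at B3LYP/def2-SVP in 166 pairs; at B3LYP-D3(BJ)/def2-SVP that member stays lower in 159, gives way in none, and the call is too close in 7; this pair is one of the pairs counted for the class.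

If a further pair from the class is to be judged, take the difference at B3LYP-D3(BJ)/def2-SVP to be its value at B3LYP/def2-SVP: within 0.1 kcal/mol of that value eight times out of ten; the ranking is kept in 159 of 166 ranked pairs; single reaction energies are shifted at least twice as much, 0.7 kcal/mol against 0.1 kcal/mol in the median; whether either level is right in itself, these counts do not say.

Carried over unchanged, this pair's difference would be off by 0.1 kcal/mol, within the 0.1 kcal/mol allowed; and the (trimethylsilyl)methyl member keeps the lower reaction energy from B3LYP/def2-SVP to B3LYP-D3(BJ)/def2-SVP.

How often such an estimate holds was counted on some computed cases of the class; for further cases it may hold less often.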